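`C[C:2]([CH3:8])=[C:5](C)[CH-:7][N+:10]#[C:4]c1ccc(Br)cc1`

I start with what both reactions share. Each one moves a single hydrogen, H8, from the methyl carbon C8 to C4, the carbon triple-bonded to N10. I write out the 4-bromophenyl reaction: `C[C:2]([CH3:8])=[C:5](C)[CH-:7][N+:10]#[C:4]c1ccc(Br)cc1>>C[C:2](=[CH2:8])/[C:5](C)=[CH:7]\[N:10]=[CH:4]\c1ccc(Br)cc1`. Next to it I put the cyano reaction: `C[C:2]([CH3:8])=[C:5](C)[CH-:7][N+:10]#[C:4]C#N>>C[C:2](=[CH2:8])/[C:5](C)=[CH:7]\[N:10]=[CH:4]\C#N`.

I read the common frame off the drawings. C7 carries a formal negative charge and N10 a formal positive one. Neither charge is left in the drawn product. H8-C8 breaks and H8-C4 forms in the same step. C8-C2 rises to a double bond, and C8 ends as a methylene end. C5-C7 rises to a double bond. C2-C5 drops to a single bond. In the drawn product the triple bond to C4 is a double bond.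

Now the one change. It is the group on C4. One reaction has a 4-bromophenyl group there, and the other has a cyano group. C4 is an atom that gains a bond, as H8-C4 forms. The change therefore sits directly on a reacting atom, and everything else in the two drawings is identical.

That gives me two plain questions. How high is the barrier with each group? Where does each reaction end? I take the barrier now. What follows is electronic energy at ωB97M-V/def2-TZVP on geometries from B3LYP-D3(BJ)/def2-SVP in the gas phase, with each barrier counted from the reactant at its lowest located minimum, wherever nothing else is named. In the calculation, going from the cyano member to the 4-bromophenyl member lowers the barrier in electronic energy above the reactant at its lowest located minimum at ωB97M-V/def2-TZVP//B3LYP-D3(BJ)/def2-SVP in the gas phase by 1.9 kcal/mol, from 16.6 kcal/mol to 14.7 kcal/mol.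

Next I go to the transition states. Charges are IAO charges and bond orders are Wiberg bond orders in the IAO basis, at B3LYP-D3(BJ)/def2-SVP. The bond on the changed carbon is H8-C4, so I ask about that one, and then about its partner H8-C8. How far has each come with the cyano group on C4? H8-C8 and H8-C4 are about equally far along at the transition state of the cyano member. Now I look at the 4-bromophenyl member. Here the computed answer is this: at the transition state of the 4-bromophenyl member, H8-C8 and H8-C4 are about equally far along.

I set the two members side by side, and I add the hydrogen in transit and the carbon it leaves. The two members are about the same in the share of its change in bond order that H8-C4 has made, the share of its change in bond order that H8-C8 has made, the charge on H8 and the charge on C8, all at the transition state.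

One reacting atom remains, C4, the carbon that carries the group. What charge sits on it? The charge on C4 at the transition state of the 4-bromophenyl member, 0.00 e, is more positive than that at the transition state of the cyano member, -0.03 e.

Now the far side of the step. Both products have the former H8 on C4 and a methylene end at C8. Where does each reaction end in energy? The reaction energy in electronic energy between the reactant and the product, each at its lowest located minimum at ωB97M-V/def2-TZVP//B3LYP-D3(BJ)/def2-SVP in the gas phase for the cyano member, -24.3 kcal/mol, is higher than that for the 4-bromophenyl member, -28.2 kcal/mol.

I return to the barrier for one last check. The barrier in electronic energy above the reactant at its lowest located minimum at B3LYP-D3(BJ)/def2-SVP in the gas phase for the 4-bromophenyl member, 11.5 kcal/mol, is lower than that for the cyano member, 13.9 kcal/mol.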